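In `CS(=O)(=O)[C:5]([CH:2]=[CH2:1])=[CH2:3].COC(=O)OC[CH:6]=[O:9]>>COC(=O)OC[C@H:6]1[CH2:3][C:5](S(C)(=O)=O)=[CH:2][CH2:1][O:9]1`, a methylsulfonyl group sits on C5, the carbon next to the reacting methylene end C3 and joined through C2 to the other reacting end, C1. On the other partner, the reacting carbon C6 is an aldehyde carbon double-bonded to O9, and it carries a methylene that bears a methyl carbonate group. As drawn, from left to right, this step is a hetero-Diels-Alder reaction of a diene with a heterodienophile. C3-C6 and C1-O9 are the two bonds that form, closing a ring of six atoms in the product. C5-C2 rises to a double bond. C3-C5 drops to a single bond, as do C2-C1 and C6-O9. The transition state is endo, and there the reacting atoms form a ring of six atoms.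

The forecaster reasoned that the sulfonyl group should draw density out of the diene and leave it a weaker nucleophile. It reasoned that the aldehyde carbon should be only a modest electrophile with a strong carbonyl pi bond. The forecaster judged that neither partner would complement the other, and that this mismatch would govern the barrier. For the overall energy change, the forecaster reasoned that two pi bonds would be traded for two new single bonds. It thought that the strong carbonyl pi bond would keep the gain below that of all-carbon counterparts. The forecaster also expected no special stabilization of the sulfonyl-bearing alkene in the product.

What follows is electronic energy at ωB97M-V/def2-TZVP on geometries from B3LYP-D3(BJ)/def2-SVP in the gas phase, with each barrier counted from the separated molecules, wherever nothing else is named. The calculation finds a barrier of 21.2 kcal/mol in electronic energy above the separated molecules at ωB97M-V/def2-TZVP//B3LYP-D3(BJ)/def2-SVP in the gas phase. The blind forecast of 29.0 kcal/mol for the barrier in electronic energy above the separated molecules at ωB97M-V/def2-TZVP//B3LYP-D3(BJ)/def2-SVP in the gas phase proved 7.8 kcal/mol too high. The first correction brings a barrier of 23.4 kcal/mol in electronic energy with zero-point energy above the separated molecules at ωB97M-V/def2-TZVP//B3LYP-D3(BJ)/def2-SVP in the gas phase. The next kind of energy yields a barrier of 22.4 kcal/mol in enthalpy above the separated molecules at ωB97M-V/def2-TZVP//B3LYP-D3(BJ)/def2-SVP in the gas phase.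

The free energy of activation is the free energy of the transition state minus that of the separated reactants, the quantity that enters the rate expression of transition state theory. Passing to that quantity, the calculation has a barrier of 37.9 kcal/mol in free energy (harmonic, 1 atm) above the separated molecules at ωB97M-V/def2-TZVP//B3LYP-D3(BJ)/def2-SVP in the gas phase. The treatment of the low modes is the next choice, and it leaves a barrier of 38.4 kcal/mol in free energy (low modes after Grimme, 1 atm) above the separated molecules at ωB97M-V/def2-TZVP//B3LYP-D3(BJ)/def2-SVP in the gas phase. The standard state is the final choice to vary. The harmonic treatment then comes to a barrier of 36.0 kcal/mol in free energy (harmonic, 1 M) above the separated molecules at ωB97M-V/def2-TZVP//B3LYP-D3(BJ)/def2-SVP in the gas phase. The low-mode treatment stands at a barrier of 36.5 kcal/mol in free energy (low modes after Grimme, 1 M) above the separated molecules at ωB97M-V/def2-TZVP//B3LYP-D3(BJ)/def2-SVP in the gas phase.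

The path closes with a reaction energy of -23.8 kcal/mol in electronic energy between the minima at the two ends of the path at ωB97M-V/def2-TZVP//B3LYP-D3(BJ)/def2-SVP in the gas phase. A second figure is a reaction energy of -22.3 kcal/mol in electronic energy between the minima at the two ends of the path at B3LYP-D3(BJ)/def2-SVP in the gas phase. A third is a reaction energy of -33.7 kcal/mol in electronic energy between the separate, relaxed molecules of the two sides at ωB97M-V/def2-TZVP//B3LYP-D3(BJ)/def2-SVP in the gas phase. The blind forecast of -16.0 kcal/mol for the reaction energy in electronic energy between the separate, relaxed molecules of the two sides at ωB97M-V/def2-TZVP//B3LYP-D3(BJ)/def2-SVP in the gas phase proved 17.7 kcal/mol too high.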